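Which groups sit at the reacting atoms of `C[C:2]1=[C:7](C2CCCC2)[CH2:6][S:5](=O)(=O)[CH2:3]1>>C[C:2]([C:7](C1CCCC1)=[CH2:6])=[CH2:3].O=[S:5]=O`? S5 carries two oxygen atoms, each drawn with a double bond, and its two carbon neighbours, C3 and C6, are methylene groups. Next to them stand C2, with a methyl group, and C7, with a cyclopentyl group joined through one of that ring's carbons.

As drawn, from left to right, this step is a cheletropic loss of sulfur dioxide from a 3-sulfolene to a diene.

What is each molecule? The reactant is a five-membered ring of one sulfur and four carbons, with its one carbon-carbon double bond between C2 and C7. The product side holds two molecules: an open-chain diene, whose chain of four carbons runs C3, C2, C7, C6, and sulfur dioxide, with S5 at its centre.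

Which bonds are gone? C6-S5 breaks and C3-S5 breaks, and S5 leaves the carbon skeleton with both of its oxygen atoms.

Which bonds are new? No new single bond joins two atoms that were apart in the reactant. C6-C7 rises to a double bond, C2-C3 rises to a double bond, and C7-C2 drops to a single bond.

Where does that place the groups? C3 and C6 are the diene's two methylene ends, and the methyl and cyclopentyl groups stand on its two inner carbons, one each.

Electronic energies in the gas phase are used throughout; only the level of the energy changes: the geometries are those of B3LYP-D3(BJ)/def2-SVP; each reaction energy is taken between the separate, relaxed molecules of the two sides.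

From B3LYP/def2-SVP to B3LYP-D3(BJ)/def2-SVP this step's reaction energy goes from 5.0 kcal/mol to 11.8 kcal/mol, a shift of +6.8 kcal/mol.

Among the 493 steps counted for this class, the same change of level shifts the reaction energy by +7.6 kcal/mol in the median, by +6.3 kcal/mol to +10.1 kcal/mol in eight of ten; this step is among those counted and lies inside that span.

On a further step of the class, the class's rule gives its reaction energy at B3LYP-D3(BJ)/def2-SVP as the one at B3LYP/def2-SVP plus 7.6 kcal/mol, usually to within 2.5 kcal/mol (how far the span above reaches from its median); what the margin covers is the shift's spread among the counted steps, not the error of either level.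

This step by the rule: 5.0 kcal/mol plus 7.6 kcal/mol comes to 12.6 kcal/mol, against 11.8 kcal/mol at B3LYP-D3(BJ)/def2-SVP, 0.8 kcal/mol away, inside the margin.

How often such an estimate holds was counted on some computed cases of the class; for further cases it may hold less often.

B3LYP-D3(BJ)/def2-SVP puts this step's reaction energy too low: on the same geometries ωB97M-V/def2-TZVP gives +20.8 kcal/mol.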